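`[H]/N=[CH:1]\[N:7](N)[C:4](N)=[CH2:5]`

Four atoms carry every change in this step: C1, N7, C4 and C5, and at the saddle point they close a ring of four atoms. The reactant `[H]/N=[CH:1]\[N:7](N)[C:4](N)=[CH2:5]` holds the imine carbon C1 on the nitrogen N7, which also bears an amino group and the carbon C4; C4 has an amino group of its own and a terminal methylene, C5. The product is `[H]/N=[CH:1]\[CH2:5]/[C:4](N)=[N:7]/N`.

What has to happen between the two drawings? The bond N7-C1 breaks and the bond C1-C5 forms, so the imine carbon passes from the nitrogen to the methylene carbon. Within the same step N7-C4 rises to a double bond and C4-C5 drops to a single bond. The skeleton N7, C4, C5 stays linked throughout, and C1 moves from one of its ends to the other.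

At which level were the structures found, and how are the energies counted? Throughout what comes next, the level is B3LYP-D3(BJ)/def2-SVP in the gas phase and the energies are given in electronic energy, unless something else is named; a barrier is counted from the minimum at the reactant end of the path. The saddle point and the minima on both sides were optimised there; each further level is a single point on those structures.

How high is the climb at the level of the geometries, and what do the two further levels give for the same saddle point? In the calculation, on the geometries optimised at B3LYP-D3(BJ)/def2-SVP, the saddle point's and those of the minima on both sides, the barrier in electronic energy above the minimum at the reactant end of the path in the gas phase comes to 47.8 kcal/mol at B3LYP-D3(BJ)/def2-SVP, 47.1 kcal/mol at B3LYP/def2-SVP and 46.3 kcal/mol at ωB97M-V/def2-TZVP.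

What separates the two ends of the path? At the geometries' own level the step has a -3.7 kcal/mol reaction energy in electronic energy between the minima at the two ends of the path at B3LYP-D3(BJ)/def2-SVP in the gas phase. With the dispersion term left off, the single points yield a -4.6 kcal/mol reaction energy in electronic energy between the minima at the two ends of the path at B3LYP/def2-SVP//B3LYP-D3(BJ)/def2-SVP in the gas phase. The third level returns a -7.1 kcal/mol reaction energy in electronic energy between the minima at the two ends of the path at ωB97M-V/def2-TZVP//B3LYP-D3(BJ)/def2-SVP in the gas phase.

Which way, and by how much, is each barrier set apart from that of the geometries' own level? Taking the levels in the same order, in electronic energy in the gas phase, the change from B3LYP-D3(BJ)/def2-SVP to B3LYP/def2-SVP//B3LYP-D3(BJ)/def2-SVP moves the barrier, counted from the minimum at the reactant end of the path, by 0.6 kcal/mol, which counts as about the same. For the remaining level, in electronic energy in the gas phase, the change from B3LYP-D3(BJ)/def2-SVP to ωB97M-V/def2-TZVP//B3LYP-D3(BJ)/def2-SVP lowers the barrier, counted from the minimum at the reactant end of the path, by 1.5 kcal/mol.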